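Two bonds have to be made in `O=C1CC[N+:9](=[CH2:2])[N-:4]1.CS[C:1]#[CH:7]>>CS[C:1]1=[CH:7][N:4]2C(=O)CC[N:9]2[CH2:2]1`: C2-C1 and N4-C7. No bond breaks as drawn. C2-N9 is a double bond on the left and a single bond on the right. C1-C7 is a triple bond on the left and a double bond on the right.

The step drawn here, read from left to right, is a 1,3-dipolar cycloaddition of an azomethine imine to an alkyne.

Read the partners off the drawing. In `[CH2:2]=[N+:9]1CCC(=O)[N-:4]1` a five-membered ring holds two adjacent nitrogens, a carbonyl group and two methylene groups. N4 carries the formal negative charge and is bonded to the carbonyl carbon. N9 carries the formal positive charge and bears the methylene end outside the ring, C2. In `[CH:7]#[C:1]SC` the alkyne carbon C1 bears the methylthio group and C7 bears the hydrogen. So C2 becomes bonded to the carbon that bears sulfur, and N4 to the carbon that bears hydrogen. The new ring runs through C1, C7, N4, N9 and C2. The carbonyl group and the two methylene groups of the old ring take no part in the drawn changes. In the drawn product `CSC1=CN2C(=O)CCN2C1`, two five-membered rings share a nitrogen-nitrogen bond, and no formal charges remain.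

Two conventions are needed to follow these atoms along the path. Here the level is B3LYP-D3(BJ)/def2-SVP in the gas phase, energies are told in electronic energy and a barrier is measured from the complex of the two partners, save where something else is named. The bond orders are of Wiberg's kind, in the IAO basis and the charges are IAO charges.

What do C2-C1 and N4-C7 measure near the start of the stretch in which they change? 2% of the way along the stretch of the path in which the bonds change, the electronic energy at B3LYP-D3(BJ)/def2-SVP in the gas phase lies 5.4 kcal/mol above the complex of the two partners; C2-C1 measures 2.79 Å (bond order 0.05), N4-C7 measures 2.53 Å (0.07).

The path has a single stage. Where does the transition state lie? The transition state is reached at 39% of the stretch of the path in which the bonds change. The atoms to look at there are C2, C1, N4 and C7. 39% of the way along the stretch of the path in which the bonds change, the electronic energy at B3LYP-D3(BJ)/def2-SVP in the gas phase lies 11.4 kcal/mol above the complex of the two partners; C2-C1 measures 2.28 Å (bond order 0.29), N4-C7 measures 2.18 Å (0.30).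

How high is the climb to that point? The calculation finds a barrier of 11.4 kcal/mol at B3LYP-D3(BJ)/def2-SVP in the gas phase, in electronic energy, above the complex of the two partners. Beside it stands a barrier of 13.7 kcal/mol at ωB97M-V/def2-TZVP//B3LYP-D3(BJ)/def2-SVP in the gas phase, in electronic energy, above the complex of the two partners.

How far in bond order have C2-C1 and N4-C7 come at that point? At the transition state the two forming bonds stand, on average, at 28% of their change in bond order; under 40% counts as early and over 60% as late, so it is early; the per cent of the stretch measures something else, the place on the way.

And the product end? At 39% of the stretch of the path in which the bonds change, the path is not yet at its end: the energy there lies 64.8 kcal/mol above the minimum at the product end of the path. The calculation gives a reaction energy of -53.4 kcal/mol at B3LYP-D3(BJ)/def2-SVP in the gas phase, in electronic energy, between the minima at the two ends of the path.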